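`CC[S:1][O:3][CH2:7][C:6]#[C:8]c1ccco1`

Before any energy, look at what sits around the reacting atoms. S1 carries an ethyl group and is bonded to O3. O3 is bonded to the methylene carbon C7, and C7 is bonded to C6, one end of a carbon-carbon triple bond. The other end of that triple bond, C8, carries a furan ring. Here is the reaction as drawn: `CC[S:1][O:3][CH2:7][C:6]#[C:8]c1ccco1>>CC[S@@:1](=[O:3])[C:8](c1ccco1)=[C:6]=[CH2:7]`.

As drawn, from left to right, this step is a [2,3]-sigmatropic rearrangement of a propargylic sulfenate to an allenyl sulfoxide.

What has to change? Read it off the two sides. C8-S1 forms and C7-O3 breaks. O3 stays on S1, and O3-S1 rises to a double bond. C6-C7 also rises to a double bond, and C6-C8 drops from a triple to a double bond. Which carbon takes the sulfur? It is C8, the one bearing the furan ring, while C7, which held the oxygen, ends as the methylene end of the allene. The ethyl group and the furan ring are drawn alike on both sides.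

Where does the calculation stand? The saddle point was optimised at B3LYP-D3(BJ)/def2-SVP, and so were the minima on both sides. At the saddle point the reacting atoms S1, O3, C7, C6 and C8 form a ring of five atoms. Every other level you meet here is a single point on those geometries.

So you have open questions. How far does the barrier differ from level to level? How high is it at each one? And how do the two ends of the path stand to each other? You need a convention for all of this. What follows is electronic energy at B3LYP-D3(BJ)/def2-SVP in the gas phase, with each barrier counted from the minimum at the reactant end of the path, wherever nothing else is named.

Take the shifts in turn, beginning with the level whose name stands nearest to the geometry's own. Set against B3LYP-D3(BJ)/def2-SVP, B3LYP/def2-SVP//B3LYP-D3(BJ)/def2-SVP raises the barrier, counted from the minimum at the reactant end of the path, by 2.5 kcal/mol; both barriers are in electronic energy in the gas phase.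

What about the two remaining levels, which share one name and differ in basis set? Set against B3LYP-D3(BJ)/def2-SVP, ωB97X-D/6-311+G(d,p)//B3LYP-D3(BJ)/def2-SVP raises the barrier, counted from the minimum at the reactant end of the path, by 3.3 kcal/mol; both barriers are in electronic energy in the gas phase. And the last of them? Set against B3LYP-D3(BJ)/def2-SVP, ωB97X-D/def2-TZVP//B3LYP-D3(BJ)/def2-SVP moves the barrier, counted from the minimum at the reactant end of the path, by 0.5 kcal/mol: the two values count as about the same; both barriers are in electronic energy in the gas phase.

Now, how high is the barrier itself? On the geometries optimised at B3LYP-D3(BJ)/def2-SVP, the saddle point's and those of the minima on both sides, the barrier in electronic energy above the minimum at the reactant end of the path in the gas phase comes to 21.6 kcal/mol at B3LYP-D3(BJ)/def2-SVP, 24.1 kcal/mol at B3LYP/def2-SVP, 24.9 kcal/mol at ωB97X-D/6-311+G(d,p) and 22.1 kcal/mol at ωB97X-D/def2-TZVP.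

Turn now to the two ends of the path. Where does the product minimum stand at each level? You start from a reaction energy that comes to 7.8 kcal/mol between the minima at the two ends of the path, in electronic energy at B3LYP-D3(BJ)/def2-SVP in the gas phase. For the same two minima you then have a reaction energy that comes to 10.0 kcal/mol between the minima at the two ends of the path, in electronic energy at B3LYP/def2-SVP//B3LYP-D3(BJ)/def2-SVP in the gas phase. Next comes a reaction energy that comes to 6.0 kcal/mol between the minima at the two ends of the path, in electronic energy at ωB97X-D/6-311+G(d,p)//B3LYP-D3(BJ)/def2-SVP in the gas phase. Last comes a reaction energy that comes to -2.3 kcal/mol between the minima at the two ends of the path, in electronic energy at ωB97X-D/def2-TZVP//B3LYP-D3(BJ)/def2-SVP in the gas phase.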